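Shown `C/[N:1]=[N+:9](\C)[N-:4]C(=O)C(F)(F)F.CCO[C:3]#[CH:8]>>CCO[C:3]1=[CH:8][N:4](C(=O)C(F)(F)F)[N:9](C)[N:1]1C`, the forecaster thought of a chain of three nitrogens able to add across a carbon-carbon triple bond. The step drawn here, read from left to right, is a 1,3-dipolar cycloaddition of an azimine to an alkyne. Partner A is `C/[N:1]=[N+:9](\C)[N-:4]C(=O)C(F)(F)F`, which bears N1, N4 and N9, and partner B is `[CH:8]#[C:3]OCC`, which bears C3 and C8. In partner A the chain runs N1, N9, N4. N9 carries a formal positive charge and a methyl group, N4 carries a formal negative charge and a trifluoroacetyl group, and N1 carries the other methyl group. In partner B the ethoxy group stands on C3, and C8 is the terminal carbon with its hydrogen. Two bonds form, N1-C3 and N4-C8. N1-N9 drops to a single bond, and the triple bond between C3 and C8 is drawn as a double bond in the product. The product is drawn with a five-membered ring that holds three adjacent nitrogens and two carbons.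

The forecaster reasoned that the ethoxy group should donate into the triple bond and leave C8 electron-rich and C3 electron-poor. It reasoned that the trifluoroacetyl group should pull electron density out of N4 and make the dipole electron-poor. The forecaster concluded that the main orbital interaction should pair the filled alkyne orbital at C8 with the empty dipole orbital at N4. From that pairing one would expect N4-C8 to be the shorter of the two forming distances at the transition state. N1-C3 was expected to stay clearly longer, since C3 would carry positive character until the ring closed. The forecaster argued that a charge-separated dipole of high energy and an alkyne with a donor on it should react with a strong release of energy. It concluded that such a step should pass an early transition state and that the barrier should be low.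

In the calculation the partners meet at a saddle point with a single imaginary frequency of 359i cm-1, and the path has a single stage. Within that vibration, N1-C3 makes up 60% of the stretching of the two forming bonds in the imaginary mode, and N4-C8 makes up 40% of the stretching of the two forming bonds in the imaginary mode.

The next question concerns the distances between the reacting atoms. Between the methylated nitrogen and the carbon with the ethoxy group, the optimised structure has N1-C3 at 2.06 Å at the transition state. The forecast of 2.45 Å for N1-C3 is 0.39 Å longer than the calculated value. At the acylated end of the chain, the same geometry shows N4-C8 at 2.28 Å. The forecast of 2.10 Å for N4-C8 is 0.18 Å shorter than the calculated value. The forecast that N4-C8 would be the shorter of the two forming distances does not hold: N1-C3 is the shorter. The product ring holds N1-C3 at 1.41 Å at the product end of the path and N4-C8 at 1.43 Å.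

How far have the bonds come at the saddle point? Charges are IAO charges and bond orders are Wiberg bond orders in the IAO basis, at B3LYP-D3(BJ)/def2-SVP. The two new contacts carry N1-C3 with a bond order of 0.35 at the transition state and N4-C8 with a bond order of 0.25. Inside the partners, the computed structure has N1-N9 with a bond order of 1.36 and C3-C8 with a bond order of 2.36. N1-C3 has covered 33% of the way to its product bond order, and N4-C8 has covered 25% of the way to its product bond order. The two forming bonds have made 29% of their change in bond order on average. Beside this figure stands a synchronicity of 0.85 at the transition state. The blind forecast that the transition state would be early holds: this is an early transition state.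

The remaining question is the energy of this structure. Energies are given in electronic energy at ωB97M-V/def2-TZVP//B3LYP-D3(BJ)/def2-SVP in the gas phase, unless something else is named, and a barrier is counted from the separated molecules. Across the whole step the calculation has a -69.2 kcal/mol reaction energy in electronic energy between the separate, relaxed molecules of the two sides at ωB97M-V/def2-TZVP//B3LYP-D3(BJ)/def2-SVP in the gas phase.

The climb to the saddle point can be divided into the cost of bending each partner into its shape there and the attraction between the two bent partners. The 9.7 kcal/mol of electronic energy to distort partner A, the 11.5 kcal/mol of electronic energy to distort partner B and the electronic interaction energy of -16.7 kcal/mol between them add up to the barrier of 4.5 kcal/mol in electronic energy above the separated molecules at B3LYP-D3(BJ)/def2-SVP in the gas phase. Of the two bending costs, the electronic distortion energy of partner A at B3LYP-D3(BJ)/def2-SVP in the gas phase, 9.7 kcal/mol, is smaller than that of partner B, 11.5 kcal/mol.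

Going from the gas phase to the SMD (solvation model based on density) continuum model of toluene at B3LYP-D3(BJ)/def2-SVP, in electronic energy, raises the barrier, counted from the separated molecules, by 1.9 kcal/mol. Going from the gas phase to a conductor-like polarizable continuum model of toluene at B3LYP-D3(BJ)/def2-SVP, in electronic energy, raises the barrier, counted from the separated molecules, by 3.4 kcal/mol. Going from the gas phase to the SMD (solvation model based on density) continuum model of acetonitrile at B3LYP-D3(BJ)/def2-SVP, in electronic energy, raises the barrier, counted from the separated molecules, by 5.0 kcal/mol. Going from the gas phase to a conductor-like polarizable continuum model of acetonitrile at B3LYP-D3(BJ)/def2-SVP, in electronic energy, raises the barrier, counted from the separated molecules, by 6.2 kcal/mol.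

One more comparison concerns the method of calculation itself, with the geometries left as they stand. The barrier in electronic energy above the separated molecules in the gas phase, always with the saddle point and the minima on both sides as optimised at B3LYP-D3(BJ)/def2-SVP, comes to 4.5 kcal/mol at B3LYP-D3(BJ)/def2-SVP, 4.0 kcal/mol at B3LYP-D3(BJ)/6-31G(d), 12.4 kcal/mol at M06-2X/def2-TZVP, 8.2 kcal/mol at ωB97X-D/def2-SVP and 10.9 kcal/mol at ωB97M-V/def2-TZVP. The blind forecast of 12.0 kcal/mol for the barrier in electronic energy above the separated molecules at ωB97M-V/def2-TZVP//B3LYP-D3(BJ)/def2-SVP in the gas phase lies 1.1 kcal/mol over the calculated value and counts as a hit.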